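A forecaster was shown the structures of one step, the bonds that change in it, the level, the medium and what was asked; it saw no number of the calculation. The step is drawn as `C[N+:2](=[CH2:4])[CH2-:1].C[C:3](C1OCCO1)=[CH2:6]>>C[N:2]1[CH2:4][CH2:6][C@:3](C)(C2OCCO2)[CH2:1]1`.

The step drawn here, read from left to right, is a 1,3-dipolar cycloaddition of an azomethine ylide to an alkene.

In the terms used below, partner A is `[CH2:4]=[N+:2]([CH2-:1])C`, which bears C1, N2 and C4, and partner B is `[CH2:6]=[C:3](C)C1OCCO1`, which bears C3 and C6. In partner A, N2 carries a methyl group and the two methylene ends C1 and C4; N2 bears the formal positive charge, C1 bears the formal negative charge, and C4 is double-bonded to N2. In partner B, C3 is double-bonded to the terminal methylene C6 and also carries a methyl group and a dioxolane ring. The reaction joins C4 to C6 and C1 to C3. Two bonds form, and the product holds a ring of five atoms: N2, C4, C6, C3 and C1. The transition state treated here is the exo one. What the drawing leaves open is the height of the barrier, the lengths of the forming bonds at the saddle point and its position on the path.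

The forecaster reasoned that partner A would be a very reactive dipole with a small energy gap to ordinary alkenes, which should keep the barrier down. The forecaster judged partner B to be close to electronically neutral. The forecaster expected some added cost at C3, which should become a quaternary centre. The two forming bonds were expected to differ in length. The forecaster reasoned that terminal C6 could approach C4 closely, and it expected C4-C6 to be the shorter bond. C3 would have to carry two substituents toward tetrahedral geometry, so C1-C3 should be the longer bond. The forecaster argued that ring closure would release a great deal of energy and that the partners would be electronically well matched. The forecaster concluded that the transition state would lie early on the path and that both forming bonds would still be long.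

Unless something else is named, an energy here is an enthalpy at B3LYP-D3(BJ)/def2-TZVP on geometries from B3LYP-D3(BJ)/def2-SVP in the gas phase and a barrier is counted from the separated molecules. The calculation gives a 3.2 kcal/mol barrier above the complex of the two partners, in enthalpy at B3LYP-D3(BJ)/def2-TZVP//B3LYP-D3(BJ)/def2-SVP in the gas phase. The same saddle point stands at a -1.1 kcal/mol barrier above the separated molecules, in enthalpy at B3LYP-D3(BJ)/def2-TZVP//B3LYP-D3(BJ)/def2-SVP in the gas phase. The blind forecast of 12.0 kcal/mol for the barrier in enthalpy above the separated molecules at B3LYP-D3(BJ)/def2-TZVP//B3LYP-D3(BJ)/def2-SVP in the gas phase came out 13.1 kcal/mol too high.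

The minus sign means that the saddle point lies below the separated molecules, which first bind to a complex 4.3 kcal/mol below them.

Between the two ends of the step lies a reaction energy of -58.2 kcal/mol between the separate, relaxed molecules of the two sides, in enthalpy at B3LYP-D3(BJ)/def2-TZVP//B3LYP-D3(BJ)/def2-SVP in the gas phase.

Now the geometry. The optimised saddle point has a C4-C6 distance of 2.48 Å at the transition state. The forecast of 2.20 Å for C4-C6 came out 0.28 Å too short. For the other new bond, the same structure has a C1-C3 distance of 2.53 Å. The forecast of 2.45 Å for C1-C3 came out 0.08 Å too short, which counts as a hit. The path closes with a C4-C6 distance of 1.54 Å at the product end of the path and a C1-C3 distance of 1.57 Å.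

Reaching the saddle-point geometry costs each partner energy, and the electronic distortion energy of partner A at B3LYP-D3(BJ)/def2-SVP in the gas phase, 5.0 kcal/mol, and that of partner B, 5.7 kcal/mol, are about the same. Set against this cost is an electronic interaction energy of -17.1 kcal/mol between the two distorted partners at the transition state at B3LYP-D3(BJ)/def2-SVP in the gas phase. On the orbital side, the gap from the HOMO of partner A to the LUMO of partner B at B3LYP-D3(BJ)/def2-SVP, 4.4 eV, is smaller than the gap from the HOMO of partner B to the LUMO of partner A at B3LYP-D3(BJ)/def2-SVP, 7.0 eV.

Charges are IAO charges and bond orders are Wiberg bond orders in the IAO basis, at B3LYP-D3(BJ)/def2-SVP. Charge passes between the partners on the way up: partner A has given up 0.13 e of charge at the transition state, and partner B has taken up 0.13 e of charge at the transition state. Inside the partners, the saddle point shows a bond order of 1.35 for C4-N2 at the transition state, a bond order of 1.34 for N2-C1 and a bond order of 1.65 for C6-C3. The forming bonds show a bond order of 0.25 for C4-C6 and a bond order of 0.22 for C1-C3. Counted as progress, C4-C6 stands at 22% of its change in bond order, and C1-C3 stands at 20% of its change in bond order. The two forming bonds have made 21% of their change in bond order on average, with a synchronicity of 0.95 at the transition state.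

On the position of the saddle point along the path, the blind forecast that the transition state would be early holds: the saddle point is early. For steps of this kind the more reliable ωB97M-V/def2-TZVP puts the reaction energy about 14 kcal/mol lower than B3LYP-D3(BJ)/def2-TZVP does, which would make it about -72 kcal/mol in enthalpy for this step.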